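Whoever forecasts this step blind has the structures, the bonds that change, the level and the medium to go on, and no number from the calculation. The drawing is this: `O=[C:9]=[CH2:3].CCC=[C:5]=[O:6]>>CC/C=[C:5]1/[CH2:3][C:9](=O)[O:6]1`. The step drawn here, read from left to right, is a [2+2] cycloaddition of two ketenes to a 4-alkylidene beta-lactone (the diketene type). Partner A is `[CH2:3]=[C:9]=O`, which bears C3 and C9, and partner B is `CCC=[C:5]=[O:6]`, which bears C5 and O6.

C3 is the methylene end of partner A, and C9 is the carbonyl carbon next to it. C5 is the carbonyl carbon of partner B, bonded to O6. Two bonds form: C3-C5 and C9-O6. C3-C9 drops to a single bond, and C5-O6 drops to a single bond. The new bonds close a ring of C3, C9, O6 and C5, and the carbon bearing the ethyl group stays outside it, joined to C5 by a double bond.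

The forecaster reasoned that the methylene end C3 would attack C5 as the most electrophilic site of partner B. It expected O6 to close onto C9 while C9 was still essentially a linear ketene carbon. The forecaster thought that C3-C5 would run well in front because that bond would pair the richest carbon of one partner with the poorest carbon of the other. The forecaster argued that the ethyl group would donate weakly into partner B and make C5 slightly less electrophilic. That should raise the barrier relative to the case without the ethyl group. The forecaster reasoned that neither partner carried a strong activating group to bring the barrier down. The forecaster inferred from all this a figure for the barrier and a length for each forming bond. The forecaster concluded that the transition state would be central, with one bond advanced and the other just starting.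

The optimised structure has a single imaginary frequency of 322i cm-1. Its geometry places C3-C5 at 1.63 Å at the transition state. The forecast of 1.90 Å for C3-C5 is 0.27 Å longer than the calculated value. Turning to the carbon-oxygen pair, the same geometry places C9-O6 at 2.41 Å. The forecast of 2.40 Å for C9-O6 is 0.01 Å shorter than the calculated value and counts as a hit. The finished ring has C3-C5 at 1.51 Å at the product end of the path and C9-O6 at 1.39 Å.

Lengths are one measure of how far each bond has come, and the electrons give another. The bond orders are of Wiberg's kind, in the IAO basis and the charges are IAO charges, at B3LYP-D3(BJ)/def2-SVP. The two new bonds stand with C3-C5 with a bond order of 0.74 at the transition state and C9-O6 with a bond order of 0.16. The two bonds drawn double in the ketenes come with C3-C9 with a bond order of 1.20 and C5-O6 with a bond order of 1.43. In terms of progress, C3-C5 has made 73% of its change in bond order, and C9-O6 has made 16% of its change in bond order. The two forming bonds have made 45% of their change in bond order on average, with a synchronicity of 0.35 at the transition state. The blind forecast that the transition state would be central holds: this is a central transition state. The path runs in one stage, and along the path C3-C5 changes before C9-O6. As for the motion of the atoms, C3-C5 makes up 17% of the stretching of the two forming bonds in the imaginary mode, and C9-O6 makes up 83% of the stretching of the two forming bonds in the imaginary mode.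

Charge passes between the two molecules: partner A has given up 0.44 e of charge at the transition state, and partner B has taken up 0.44 e of charge at the transition state. On the frontier orbitals, the gap from the HOMO of partner B to the LUMO of partner A at B3LYP-D3(BJ)/def2-SVP, 5.1 eV, is smaller than the gap from the HOMO of partner A to the LUMO of partner B at B3LYP-D3(BJ)/def2-SVP, 5.7 eV.

The energies remain. Energies are given in electronic energy at ωB97M-V/def2-TZVP//B3LYP-D3(BJ)/def2-SVP in the gas phase, unless something else is named, and a barrier is counted from the separated molecules. The climb can be taken apart into its contributions. The 11.6 kcal/mol of electronic energy to distort partner A, the 30.5 kcal/mol of electronic energy to distort partner B and the electronic interaction energy of -21.7 kcal/mol between them add up to the barrier of 20.4 kcal/mol in electronic energy above the separated molecules at B3LYP-D3(BJ)/def2-SVP in the gas phase. Of the two partners, the electronic distortion energy of partner B at B3LYP-D3(BJ)/def2-SVP in the gas phase, 30.5 kcal/mol, is larger than that of partner A, 11.6 kcal/mol. Across the whole step the calculation has a reaction energy in electronic energy between the separate, relaxed molecules of the two sides at ωB97M-V/def2-TZVP//B3LYP-D3(BJ)/def2-SVP in the gas phase that comes to -28.9 kcal/mol. For the crossing itself it has a barrier in electronic energy above the separated molecules at ωB97M-V/def2-TZVP//B3LYP-D3(BJ)/def2-SVP in the gas phase that comes to 21.9 kcal/mol. The blind forecast of 30.0 kcal/mol for the barrier in electronic energy above the separated molecules at ωB97M-V/def2-TZVP//B3LYP-D3(BJ)/def2-SVP in the gas phase lies 8.1 kcal/mol over the calculated value.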